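Let us start at the board with what the drawings give us. Here is the chloro member, with its atoms labelled: `Cl[c:2]1o[cH:8][cH:3][cH:1]1.N#C/[CH:9]=[CH:5]\C#N>>N#C[C@@H:9]1[C@@:2]2(Cl)O[C@H:8]([CH:3]=[CH:1]2)[C@@H:5]1C#N`. The furan ring carries its group on C2, and C2 is a reacting carbon. The ring oxygen links C2 to C8, the other reacting carbon of the furan, and C8 carries a hydrogen and no group. Between them run C1 and C3, each with a hydrogen. All six members share one partner, `N#C/[CH:9]=[CH:5]\C#N`, with a cyano group on each of its reacting carbons, C9 and C5.

Two bonds form, C2-C9 and C8-C5, and nothing breaks. C1-C3 rises to a double bond, while C2-C1, C3-C8 and C9-C5 each drop to a single bond. At the transition state the reacting atoms form a ring of six atoms: C2, C1, C3, C8, C5 and C9.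

What differs is the group on C2, and we can sort the groups by the atom that joins them to the ring. In `Clc1ccco1` and `Brc1ccco1` that atom is a halogen, chlorine and bromine. In `CCc1ccco1` the ethyl group joins through carbon. In `CSc1ccco1` the methylthio group joins through sulfur, in `COc1ccco1` the methoxy group through oxygen, and in `CC(=O)Nc1ccco1` the acetamido group through nitrogen.

Which member should climb most easily? The forecaster reasoned that the barrier would depend mainly on how well the group on C2 could push electron density into the furan. The forecaster expected that the acetamido member would have the lowest barrier, through its lone pair and a contact between its amide hydrogen and a cyano nitrogen. It expected that the methoxy member would come next, very close behind. The forecaster thought that the methylthio member would be third, its sulfur lone pair being more diffuse. It thought that the ethyl member would be fourth, with weak donation alone. The forecaster reasoned that the two halogens would be slowest because they would pull density out of the ring. The forecaster judged that bromine would deactivate slightly less than chlorine, and that the chloro member would have the highest barrier of the six.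

A word on the footing: energies are given in electronic energy at ωB97M-V/def2-TZVP//B3LYP-D3(BJ)/def2-SVP in the gas phase, unless something else is named, and a barrier is counted from the separated molecules. The members are compared by their endo transition states, and the exo ones are left out. Now the six barriers. The blind forecast that the barriers would rise in the order the acetamido member, the methoxy member, the methylthio member, the ethyl member, the bromo member and the chloro member does not hold: in rising order of the barrier in electronic energy above the separated molecules at ωB97M-V/def2-TZVP//B3LYP-D3(BJ)/def2-SVP in the gas phase: the methoxy member, 11.2 kcal/mol; the ethyl member, 12.3 kcal/mol, and the acetamido member, 13.1 kcal/mol, and the methylthio member, 13.3 kcal/mol, about the same; the chloro member, 14.7 kcal/mol, and the bromo member, 14.8 kcal/mol, about the same. Across the six members the calculation has a range of 3.6 kcal/mol between the lowest and the highest value of the barrier in electronic energy above the separated molecules at ωB97M-V/def2-TZVP//B3LYP-D3(BJ)/def2-SVP in the gas phase in the series.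

Does the reaction energy move from member to member as well? In rising order of the reaction energy in electronic energy between the separate, relaxed molecules of the two sides at ωB97M-V/def2-TZVP//B3LYP-D3(BJ)/def2-SVP in the gas phase: the methoxy member, -18.9 kcal/mol; the acetamido member, -17.2 kcal/mol, and the ethyl member, -17.0 kcal/mol, and the chloro member, -16.6 kcal/mol, and the methylthio member, -16.6 kcal/mol, and the bromo member, -16.4 kcal/mol, about the same.

We go on to the transition states themselves, and bond orders are Wiberg bond orders in the IAO basis, at B3LYP-D3(BJ)/def2-SVP. The transition state is central in all six members. How far has C8-C5 come in each? In rising order of the share of its change in bond order that C8-C5 has made at the transition state: the chloro member, 49%, and the bromo member, 50%, and the ethyl member, 50%, and the acetamido member, 52%, about the same; the methoxy member, 58%, and the methylthio member, 59%, about the same.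

Does the share for C8-C5 go along with the barrier?

Among the six members, in every pair that differs in both, the lower barrier in electronic energy above the separated molecules at ωB97M-V/def2-TZVP//B3LYP-D3(BJ)/def2-SVP in the gas phase goes with the larger share of its change in bond order that C8-C5 has made at the transition state; in five further pairs the barrier differs though that share does not.

We turn now to the members one at a time. Take the methoxy member. C2-C9 has covered 34% of the way to its product bond order at the transition state of the methoxy member, and the two forming bonds have made 46% of their change in bond order on average. At the transition state of the methoxy member, C2-C9 is less advanced than C8-C5, with a synchronicity of 0.73 at the transition state of the methoxy member. The methylthio member comes next on the board. At the transition state of the methylthio member, C2-C9 is less advanced than C8-C5, with a synchronicity of 0.78 at the transition state of the methylthio member. Then the ethyl member: at the transition state of the ethyl member, C8-C5 and C2-C9 are about equally far along, with a synchronicity of 0.97 at the transition state of the ethyl member. For the halogens, at the transition state of the chloro member, C8-C5 and C2-C9 are about equally far along, and C8-C5 and C2-C9 are about equally far along at the transition state of the bromo member. On the acetamido member, the two forming bonds have made 47% of their change in bond order on average at the transition state of the acetamido member, and we find a synchronicity of 0.91 at the transition state of the acetamido member.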